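`CC[CH:7]=[N+:4]=[N-:8].COC[C:6]#[CH:1]`

The question is what happens to the barrier of this cycloaddition when the group on C6 changes from methoxymethyl to ethoxy. The diazo compound `CCC=[N+]=[N-]` meets the alkyne `C#CCOC` in the methoxymethyl member and the alkyne `C#COCC` in the ethoxy member. With labels, the methoxymethyl reaction is drawn as `CC[CH:7]=[N+:4]=[N-:8].COC[C:6]#[CH:1]>>CC[C@H:7]1[N:4]=[N:8][CH:1]=[C:6]1COC`. In both members C7-C6 and N8-C1 form. C6 carries the varied group, and C1 carries a hydrogen. In the ethoxy member an oxygen stands directly on C6. In the methoxymethyl member a methylene stands between C6 and the oxygen. The change therefore sits on an atom that forms a bond.

The forecaster reasoned that the diazo carbon C7 would attack as the nucleophilic end of the dipole. The forecaster argued that an ethoxy group directly on the triple bond would donate electrons into it and make the alkyne a poorer electrophile toward C7. The methoxymethyl group should behave like a simple alkyl substituent with its oxygen insulated by the methylene. The forecaster expected the methoxymethyl member to have the lower barrier and it guessed a definite gap between the two.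

Unless something else is named, an energy here is an electronic energy at ωB97M-V/def2-TZVP on geometries from B3LYP-D3(BJ)/def2-SVP in the gas phase and a barrier is counted from the separated molecules. The blind forecast that the methoxymethyl member would have the lower barrier does not hold: the barrier in electronic energy above the separated molecules at ωB97M-V/def2-TZVP//B3LYP-D3(BJ)/def2-SVP in the gas phase for the ethoxy member, 12.3 kcal/mol, is lower than that for the methoxymethyl member, 13.6 kcal/mol. As for the size, the blind forecast of 4.0 kcal/mol for the gap by which the methoxymethyl member would lie below the other, both barriers taken in electronic energy above the separated molecules at ωB97M-V/def2-TZVP//B3LYP-D3(BJ)/def2-SVP in the gas phase, came out 5.3 kcal/mol too large. In the calculation, the barrier in electronic energy above the separated molecules at ωB97M-V/def2-TZVP//B3LYP-D3(BJ)/def2-SVP in the gas phase of the ethoxy member lies 1.3 kcal/mol below that of the methoxymethyl member. The methoxymethyl member shows a barrier for the methoxymethyl member of 10.3 kcal/mol in electronic energy above the separated molecules at B3LYP-D3(BJ)/def2-SVP in the gas phase. The ethoxy member shows a barrier for the ethoxy member of 9.3 kcal/mol in electronic energy above the separated molecules at B3LYP-D3(BJ)/def2-SVP in the gas phase.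

Now the two transition states, where the reacting atoms of each member form a ring of five atoms. Bond orders are Wiberg bond orders in the IAO basis and charges are IAO charges, at B3LYP-D3(BJ)/def2-SVP. The transition state is early in both members. The two members are about the same in the mean share of their change in bond order that the two forming bonds have made, the charge on C7 and the charge on N8, all at the transition state. The varied group stands on C6, the atom to look at next. There, the charge on C6 at the transition state of the methoxymethyl member, -0.09 e, is more negative than that at the transition state of the ethoxy member, 0.11 e. At C1, the other alkyne carbon, the charge on C1 at the transition state of the methoxymethyl member, -0.25 e, is more positive than that at the transition state of the ethoxy member, -0.37 e. How evenly do the two forming bonds change? Here, the synchronicity at the transition state of the ethoxy member, 0.79, is smaller than that at the transition state of the methoxymethyl member, 0.90.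

Each step ends in a five-membered ring, `CC[C@H]1N=NC=C1COC` for the methoxymethyl member and `CCOC1=CN=N[C@H]1CC` for the ethoxy member. For this end of the step, the reaction energy in electronic energy between the separate, relaxed molecules of the two sides at ωB97M-V/def2-TZVP//B3LYP-D3(BJ)/def2-SVP in the gas phase for the ethoxy member, -68.9 kcal/mol, is lower than that for the methoxymethyl member, -60.3 kcal/mol.

Does the charge on C1 go along with the barrier here?

In this pair the lower barrier in electronic energy above the separated molecules at ωB97M-V/def2-TZVP//B3LYP-D3(BJ)/def2-SVP in the gas phase goes with the more negative charge on C1 at the transition state.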